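Which bonds have to be made and broken between the labelled atoms of `CC[C@@:6]1(c2ccccc2F)[CH2:2][C:1](=O)[O:5]1>>CC[C:6](c1ccccc1F)=[CH2:2].O=[C:1]=[O:5]`? The step drawn here, read from left to right, is a loss of carbon dioxide from a beta-lactone ([2+2] cycloreversion to an alkene). Two bonds break: C2-C1 and C6-O5. What takes their place? No pair of atoms gains a bond where it had none; instead, C2-C6 rises to a double bond, and O5-C1 rises to a double bond. Now look at what you have on the left. It is one molecule, a four-membered ring of three carbons and one oxygen. C1 is the carbonyl carbon of that ring, with its own unlabelled oxygen, and it is bonded to O5 and C2. C2 is a methylene carbon. And what sits on C6? You find an ethyl group and a phenyl ring, and that ring has fluorine on the carbon next to the point of attachment. C6 also carries a stereo mark in the drawing, and in the alkene that mark is gone. What stands on the right? You have two separate molecules. One is carbon dioxide, built from C1, O5 and the unlabelled oxygen. The other is the alkene, whose methylene end is C2 and whose inner alkene carbon is C6.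

Electronic energies in the gas phase are used throughout; by reaction energy is meant the difference between the separate, relaxed molecules of the two sides; only the level of the energy changes: the geometries are those of B3LYP-D3(BJ)/def2-SVP. This step's reaction energy reads -10.3 kcal/mol at B3LYP/def2-SVP and -5.9 kcal/mol at B3LYP-D3(BJ)/def2-SVP, a shift of +4.4 kcal/mol. Over 172 counted steps of this class, the same change of level shifts the reaction energy by +4.2 kcal/mol in the median, by +3.4 kcal/mol to +4.8 kcal/mol in eight of ten; this step, one of those counted, lies inside that span. On a further step of the class, add 4.2 kcal/mol to its reaction energy at B3LYP/def2-SVP to estimate the one at B3LYP-D3(BJ)/def2-SVP, usually to within 0.8 kcal/mol, that span's farthest reach from its median; that margin is on the change of level alone. Worked on this step, -10.3 kcal/mol plus 4.2 kcal/mol makes -6.1 kcal/mol; the value computed at B3LYP-D3(BJ)/def2-SVP is -5.9 kcal/mol, a gap of 0.2 kcal/mol, inside the margin.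

How often such an estimate holds was counted on some computed cases of the class; for further cases it may hold less often.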